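Question: for the step `C1C(N2C(CN(CC2)C(c2nc3sc(Cl)c(C4CC4)n3[c:5]2[Cl:3])=O)=O)CCC1.C1[NH:6]CCC1>>C1(N(CCN(C1)C(=O)c1[c:5]([NH+:6]2CCCC2)n2c(c(sc2n1)Cl)C1CC1)C1CCCC1)=O.[Cl-:3]`, what does "the barrier" mean, and how high is it?

C5-N6 forms and C5-Cl3 breaks. In the substrate, C5 is a carbon of the five-membered ring of the fused bicycle, bonded to Cl3, to the ring nitrogen at the fusion and to the ring carbon that carries the carbonyl group. The pyrrolidine brings N6, a ring nitrogen with one hydrogen. In the product N6 keeps that hydrogen, bears a formal positive charge and is bonded to C5, and Cl3 stands apart as chloride. The other chlorine, on the ring with sulfur, is the same on both sides. As drawn, the step is an attack of a neutral amine on a heteroaryl carbon that carries chlorine.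

Three questions are open. How high does the saddle point stand? What changes with the kind of energy? From which zero is the count made?

Throughout, gas-phase electronic energy is meant, measured from the isolated molecules, unless noted. Behind both energies and geometries stands OrbMol v2, a neural network potential. On that footing this step has a 16.3 kcal/mol barrier, in electronic energy, above the separated molecules. A single starting conformer underlies the barrier.

Now the kind of energy. The next kind to place is free energy, with low modes treated after Grimme. That treatment counts each vibration as something between an oscillator and a free rotor, the closer to the rotor the softer the vibration. In free energy the step has a 32.0 kcal/mol barrier, in free energy (low modes after Grimme, 1 atm and 298 K), above the isolated molecules. The barrier measured from the separate molecules climbs by 15.7 kcal/mol when free energy is used instead of electronic energy.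

Now the zero. Two partners can be counted from the separate molecules or from the minimum that the two form. The electronic barrier is 9.9 kcal/mol higher from the partners' complex than from the isolated molecules. The saddle point has a 26.2 kcal/mol barrier, in electronic energy, above the complex of the two partners. In free energy it has a 28.3 kcal/mol barrier, in free energy, above the complex of the two partners.

Where does the step lead? The computation returns a 5.0 kcal/mol reaction energy, in electronic energy, from the first minimum to the last, the products lying together as an ion pair (from the complex, not from the separated molecules). The potential imitates ωB97M-V/def2-TZVPD. One shift fitted to DFT on related steps lowered the energy of the saddle point by three tenths of a kcal/mol.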